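`CC[C:2](=[CH2:7])[CH:9]=[O:8].C1C[CH:5]=[CH:1]O1>>CC[C:2]1=[CH:9][O:8][C@@H:5]2CCO[C@@H:1]2[CH2:7]1`

`F[C:2](=[CH2:7])[CH:9]=[O:8].C1C[CH:5]=[CH:1]O1>>F[C:2]1=[CH:9][O:8][C@H:5]2CCO[C@H:1]2[CH2:7]1`

Taken from left to right as drawn, each of the two reactions is a hetero-Diels-Alder reaction of a heterodiene with an alkene.

The left-hand side of the ethyl member and of the fluoro member holds the same alkene: a five-membered ring with a double bond between C1 and C5, in which C1 is bonded to the ring oxygen. Its partner on that side is in each case a chain of four atoms, with C7 double-bonded to C2, C2 singly bonded to C9 and C9 double-bonded to O8. The right-hand side of each is a single molecule, in which a six-membered ring of C2, C9, O8, C5, C1 and C7 shares C1-C5 with the five-membered ring. Two bonds form, C7-C1 and O8-C5, and these are the bonds that the right-hand side has and the left-hand side has not. Gone are three double bonds: C1-C5, C7-C2 and C9-O8 each drops to a single bond, while C2-C9 rises to a double bond. The one group that is changed stands on C2, an ethyl group in the ethyl member and a fluoro group in the fluoro member. On both sides it sits directly on an atom whose bonds change, next to C7 and C9, and C2 itself takes part in neither of the two new bonds.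

Only the medium changes; the reaction energies stay electronic and at B3LYP-D3(BJ)/def2-SVP; the four numbers rest on the structures optimised in the gas phase; reaction energies are ranked with their signs, the more negative being the lower, and not ranked at 1.0 kcal/mol or less apart; one definition serves both members: right-hand side less left-hand side, taken between the separate, relaxed molecules of the two sides. The ethyl member has a reaction energy of -28.9 kcal/mol in the gas phase, the fluoro member one of -29.6 kcal/mol; with a difference of 0.7 kcal/mol no lower member is named. In a conductor-like polarizable continuum model of acetonitrile, -26.8 kcal/mol is computed as the reaction energy of the ethyl member, -28.4 kcal/mol as that of the fluoro member, so that the fluoro member lies 1.6 kcal/mol lower. The fluoro member's reaction energy less the ethyl member's equals the energy of an exchange on paper, in which the fluoro member's reaction runs forwards and the ethyl member's backwards. Between the gas phase and the conductor-like model of acetonitrile the shifts in reaction energy are +2.1 kcal/mol for the ethyl member, +1.2 kcal/mol for the fluoro member: the difference goes from -0.7 kcal/mol to -1.6 kcal/mol, a change of 0.9 kcal/mol. Within the class (112 counted pairs from 141 reactions), the median sizes are 2.4 kcal/mol for the shift of a reaction energy and 0.6 kcal/mol for the change of a difference; in eight pairs out of ten the change stays at 1.3 kcal/mol or less; a lower member can be named in the gas phase in 76 pairs: in the conductor-like model of acetonitrile the same member is lower in 73, the other in none, and the call is too close in 3; this pair is one of the pairs counted for the class. If a pair is a new one of this class, take the difference in the conductor-like model of acetonitrile to be its value in the gas phase: within 1.3 kcal/mol of that value eight times out of ten; in 73 of the 76 ranked pairs the lower member stays the same; for a single reaction energy the median shift is 2.4 kcal/mol: at least twice a difference's 0.6 kcal/mol; whether the continuum model is right in itself, these counts do not say. Held against that rule, this pair's difference changes by 0.9 kcal/mol, within the rule's 1.3 kcal/mol; no ranking can be given in the gas phase; in the conductor-like model of acetonitrile the fluoro member is the lower.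

How often such an estimate holds was counted on some computed cases of the class; for further cases it may hold less often.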